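`[C:2](O)([C@@H:6]1Cc2n(Cc3ccccc3)cnc2[CH2:1][N:5]1[C:7](=[O:4])[c:3]1cccc[cH:8]1)=O`

Start with the rings: an imidazole ring shares one edge with a six-membered ring that holds N5, a benzene ring hangs from an imidazole nitrogen through a methylene, and a second benzene ring sits on the carbonyl carbon C7, which is attached to N5. The carboxylic acid group, C2 with its two oxygens, sits on C6.

`[C:2](O)([C@@H:6]1Cc2n(Cc3ccccc3)cnc2[CH2:1][N:5]1[C:7](=[O:4])[c:3]1cccc[cH:8]1)=O`

Your question was what it costs to swing the benzoyl group about C7-N5, the bond joining that group to the six-membered ring. What happens here is a turn around the carbon-nitrogen bond in a tertiary amide. Atoms C1 and C6 are the two ring neighbours of N5, and O4 is the carbonyl oxygen to follow. The neural network potential OrbMol v2 produced coordinates and energies.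

The forecaster read the axis as an amide bond with partial double character and took the barrier to be mainly the price of losing the donation of the nitrogen lone pair into the carbonyl. The aryl ring on C7, the forecaster reasoned, competed for the carbonyl's attention and crowded the planar ground state, which put this amide somewhat below a simple dialkyl one, among the benzoyl-type tertiary amides. The forecaster then supposed that the acid on C6 lay roughly axial to avoid strain with the benzoyl group. With C6 on the side of O4 at the start, the acid hydroxyl seemed able to reach O4 in an internal hydrogen bond, which stabilised the starting minimum and weakened during the rotation. That added a little to the barrier, and only a little, as the forecaster thought the acid could turn towards the nitrogen lone pair at the saddle and win some of it back. At the saddle the forecaster pictured the nitrogen going pyramidal and its overlap with the carbonyl being lost, with the axis stretching yet staying fairly short as a bond to a trigonal carbon.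

Barriers start from the first minimum, as gas-phase electronic energy, save where noted. The computation gives a saddle point 10.6 kcal/mol above the start in electronic energy and a barrier of 10.7 kcal/mol in free energy at 298 K, Grimme's treatment of low modes. The barrier is that of one initial conformer. The guess of 16.0 kcal/mol for the barrier in electronic energy was 5.4 kcal/mol too high. The end minus the start is 0.7 kcal/mol in electronic energy, too little to call one the lower. In free energy at 298 K, the end minus the start is 1.4 kcal/mol. The potential was fitted to ωB97M-V with def2-TZVPD.

Now follow the atoms around the axis. The side of O4 is held by C6 in the form it leaves and by C1 in the form it reaches. The dihedral angle O4-C7-N5-C1 is about 135° in the form it leaves, 44° in the transition structure and about 20° in the form it reaches. In the form it leaves the dihedral angle O4-C7-N5-C6 is about -5°, at the saddle point -84°, in the form it reaches about 175°. At the saddle point both groups on N5 lean toward O4, one on each face of the carbonyl plane. In the form it leaves C7-N5 is 1.39 Å, at the transition state 1.45 Å, in the form it reaches 1.37 Å. For the axis at the transition state the guess came to 1.44 Å, 0.01 Å too short. At the saddle point the sum of the three bond angles at N5 comes to about 340°; it is 345° in the form it leaves and 356° in the form it reaches. C7-O4 is 1.22 Å in the form it leaves, 1.21 Å in the transition structure and 1.22 Å in the form it reaches. C7-C3 is 1.50 Å in the form it leaves, 1.49 Å in the transition state and 1.50 Å in the form it reaches. The group joined through C2-C6 turns as well. C7-C3 turns as well on the way. The departure from flat about C7-C3 reads about 5° at the transition state, against about 40° in the form it leaves and about 85° in the form it reaches. Only one of the two ways over the top was calculated.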